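`Cl/[CH:7]=[CH:5]/[CH:3]=[CH2:9].C[N:2]=[O:6]`

As drawn, a chlorine atom sits on C7, one end of the open-chain diene `Cl/[CH:7]=[CH:5]/[CH:3]=[CH2:9]`. The other end of that chain, C9, is a bare methylene carrying two hydrogens and no other group. The two inner carbons, C5 and C3, carry one hydrogen each, and C7 also carries one hydrogen. The chlorine and C3 stand trans across the double bond between C7 and C5.

The partner is nitrosomethane, `C[N:2]=[O:6]`. Its methyl group sits on N2, and N2 is doubly bonded to O6, which carries no further group. Both reacting atoms of this partner are therefore heteroatoms, and the methyl group stands directly on one of them.

The two molecules join end to end, the methylene terminus to nitrogen and the chlorine-bearing terminus to oxygen. C9-N2 forms as a new bond, and C7-O6 forms as a new bond. Within the former diene, C3-C5 rises to a double bond, while C9-C3 drops to a single bond and C5-C7 drops to a single bond. N2-O6 drops to a single bond, and the two heteroatoms stay joined.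

The product is `C[N:2]1[CH2:9][CH:3]=[CH:5][C@H:7](Cl)[O:6]1`, in which a six-membered ring runs from N2 through C9, C3, C5, C7 and O6 back to N2. The methyl group stays on N2, which now has bonds to the methyl carbon, to C9 and to O6. The chlorine stays on C7, which now also holds O6 and is drawn as a stereocentre. One ring carbon thus bears both chlorine and oxygen. C9 is a ring methylene between N2 and C3, and the one double bond of the ring lies between C3 and C5.

For this reaction's class there is a card, counted over 54 reactions that we computed ourselves; as drawn, each is a hetero-Diels-Alder reaction of a diene with a heterodienophile, and each has a path that joins its two ends; all of them are computed here along the path that takes the exo approach, form pairings other than those of a cyclopentadiene, a furan, butadiene or a 1-substituted open-chain diene with an aliphatic aldehyde, and have 7 to 10 non-hydrogen atoms in all. Energies are electronic energies at ωB97M-V/def2-TZVP//B3LYP-D3(BJ)/def2-SVP in the gas phase; a barrier counts from the separated molecules. From 19.9 kcal/mol to 29.4 kcal/mol run the middle eight tenths of the card's barriers; the median of all is 22.3 kcal/mol. With each member left out in turn, the median of the others misses its barrier by 2.8 kcal/mol on the mean and comes within two kcal/mol for 52% of them. The card's estimate for this reaction, made without it, comes to 22.3 kcal/mol. Its calculated barrier is 21.4 kcal/mol. This barrier lies inside the span in which eight of ten of the card's barriers lie. The estimate came out 0.9 kcal/mol too high, a miss smaller than the card's mean error of 2.8 kcal/mol. At the saddle point, for C9-N2 eight of ten of the card's reactions have 1.74 Å to 2.08 Å, the card estimates 1.95 Å, and the calculation gives 1.92 Å; for C7-O6 eight of ten of the card's reactions have 2.00 Å to 2.30 Å, the card estimates 2.19 Å, and the calculation gives 2.33 Å. Judged by how far the bond changes have come, the transition state is early.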